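`C=[C:9]=[C:2]([OH:3])[C:8]1(C)CO1`

Bonds to make and break, by label: C8-C9 and C8-C2, in `C=[C:9]=[C:2]([OH:3])[C:8]1(C)CO1>>[H]/[O+:3]=[C-:2]/[C:9](=C)[C:8]1(C)CO1`. What changes in this step is this: a carbon-carbon bond forms, a carbon-carbon bond breaks, a carbon-oxygen single bond becomes a double bond and a carbon-carbon double bond becomes a single bond; the class of this step holds steps that start from one molecule, taken from a public data set and computed anew, that share one pattern of such changes with it. The sorting looks at the changing bonds and at which of them share an atom, at nothing beyond in the molecule; the members hold up to 10 non-hydrogen atoms.

Note to self, reading the reactant from left to right. It is an allene with a hydroxyl group on one end. A terminal methylene carbon is double-bonded to C9, and C9 is double-bonded to C2, which gives C9 two double bonds and no hydrogen. C2 bears the hydroxyl oxygen O3 and is singly bonded to C8. C8 is a carbon with four carbon or oxygen neighbours: C2, a methyl group, and the ring methylene and ring oxygen of a three-membered oxirane ring.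

Now the changes, by label. C8-C2 breaks and C8-C9 forms, which puts the oxirane carbon on C9 in place of C2. C2-C9 drops to a single bond and C2-O3 rises to a double bond. At the saddle point C2, C8 and C9 form a three-membered ring, and O3 lies outside it.

New in the product: C2 has two neighbours, C9 and O3, and bears a formal negative charge. O3 bears a formal positive charge along with its hydrogen. C9 now carries C8, C2 and the methylene carbon.

Both barriers count from the minimum at the reactant end of the path, at B3LYP-D3(BJ)/def2-SVP, with geometries and harmonic frequencies of that level, as an ideal gas at 298.15 K and 1 atm; in this class one molecule passes through the saddle point. A free energy of activation holds more than the electronic barrier: the changes in zero-point energy and thermal enthalpy, and the entropy change times minus the temperature. In free energy the barrier of this step reads 64.7 kcal/mol, in electronic energy 65.5 kcal/mol: they differ by the correction, -0.8 kcal/mol. In the 65 steps counted for this class the median correction is -1.3 kcal/mol, four in five from -2.2 kcal/mol to -0.6 kcal/mol; this step's correction lies inside that range. On a further step of the class take 1.3 kcal/mol off the electronic barrier and keep a margin of 0.9 kcal/mol: that held in at least four of five counted steps. Here: 64.2 kcal/mol with the median correction, 64.7 kcal/mol by the calculation: 0.5 kcal/mol apart, inside the margin.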